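`[Cl:7][C:6][Cl:4].CC(=O)[C:1]#[C:8]C(F)(F)F`

The bonds to be made are C6-C1 and C6-C8, and the drawing shows none that is broken outright: `[Cl:7][C:6][Cl:4].CC(=O)[C:1]#[C:8]C(F)(F)F>>CC(=O)[C:1]1=[C:8](C(F)(F)F)[C@:6]1([Cl:7])[Cl:4]`. The step drawn here, read from left to right, is an addition of a singlet carbene to an alkyne (a cyclopropene forms). The left side holds two molecules. One, `[Cl:7][C:6][Cl:4]`, is dichlorocarbene: its single carbon, C6, carries the chlorine atoms Cl7 and Cl4 and no other substituent. The other, `CC(=O)[C:1]#[C:8]C(F)(F)F`, is an alkyne with a triple bond between C1 and C8. An acetyl group stands on C1, attached through its carbonyl carbon, and a trifluoromethyl group stands on C8, attached through its own carbon, so the two ends of the triple bond carry different groups. The right side holds one molecule, `CC(=O)[C:1]1=[C:8](C(F)(F)F)[C:6]1([Cl:7])[Cl:4]`, in which C1, C8 and C6 form a three-membered ring. C1-C8, drawn triple on the left, is drawn double on the right, the one double bond of the ring. C6 is the saturated ring carbon, with four single bonds, to C1, C8, Cl7 and Cl4. C1 and C8 each have three neighbours on the right, two of them in the ring. Both levels are run on one set of geometries, from B3LYP-D3(BJ)/def2-SVP; electronic energies in the gas phase are used throughout; by reaction energy is meant the difference between the separate, relaxed molecules of the two sides. This step's reaction energy reads -64.9 kcal/mol at B3LYP/def2-SVP and -71.4 kcal/mol at B3LYP-D3(BJ)/def2-SVP, a shift of -6.5 kcal/mol. Within the class, over 239 counted steps, the shift has its median at -4.7 kcal/mol; -7.8 kcal/mol to -3.3 kcal/mol holds eight of ten; this step, one of those counted, lies inside that span. Given a further step of the class, the estimate of the reaction energy at B3LYP-D3(BJ)/def2-SVP is the value at B3LYP/def2-SVP less 4.7 kcal/mol, allowing 3.1 kcal/mol (how far the span above reaches from its median); such a margin covers the move from one level to the other and says nothing of the error left at the second. On this step: -64.9 kcal/mol less 4.7 kcal/mol gives -69.6 kcal/mol, against -71.4 kcal/mol at B3LYP-D3(BJ)/def2-SVP, 1.8 kcal/mol away, inside the margin.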